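`C[C:6]1=[C:9](c2ccco2)[C@H:2]2CC[C@@H:3]1[C:4]2=[O:1]`

Reading the drawing first: the methyl group sits on C6 and the furyl ring on C9, and these two atoms share the double bond of the reactant. C2 hangs on C9 and C3 hangs on C6, and both are bridgeheads. The carbonyl carbon C4 spans C2 and C3, and on the other side two methylene groups link the same two atoms. The skeleton is a six-membered carbocycle with a one-carbon carbonyl bridge across it.

The reaction as drawn: `C[C:6]1=[C:9](c2ccco2)[C@H:2]2CC[C@@H:3]1[C:4]2=[O:1]>>C[C:6]1=[CH:3]CC[CH:2]=[C:9]1c1ccco1.[C-:4]#[O+:1]`

As drawn, from left to right, this step is a cheletropic loss of carbon monoxide from a cyclic ketone to a diene.

The right-hand side holds a six-membered ring with two double bonds, plus carbon monoxide. Comparing the two sides: C2-C4 and C3-C4 break, C2-C9 and C6-C3 rise to double bonds, C9-C6 drops to a single bond, C4-O1 rises to a triple bond, and C4 leaves with O1 as carbon monoxide.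

The forecaster pictured a single stage through one transition state with no intermediate. It expected C2-C4 to lengthen ahead of C3-C4. It reasoned that loosening C2-C4 would let allylic character at C2 spread through C9 into the furyl ring, whereas loosening C3-C4 would only give a methyl-substituted allylic system, but this premise is mistaken: C9 is the middle carbon of the first allyl unit, and it is loosening C3-C4 that puts the furyl ring in conjugation at an allyl end. The forecaster reasoned that ketones of this type should lose carbon monoxide on fairly mild heating, and that the furyl group should trim the barrier slightly. The forecaster reasoned that a large release of energy would place the transition state early.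

Conventions for everything from here on: the level is B3LYP-D3(BJ)/def2-SVP in the gas phase and the energies are given in electronic energy, unless something else is named; a barrier is counted from the minimum at the reactant end of the path. Also, the bond orders are of Wiberg's kind, in the IAO basis.

On the climb, C2-C4 and C3-C4 are the bonds to read. At 26% of the stretch of the path in which the bonds change the electronic energy at B3LYP-D3(BJ)/def2-SVP in the gas phase is 27.6 kcal/mol above the minimum at the reactant end of the path, with C2-C4 at 1.78 Å (bond order 0.74), C3-C4 at 1.94 Å (0.63).

Where does the transition state lie? The transition state lies at 50% of the stretch of the path in which the bonds change. At that saddle point the calculation has a barrier of 37.7 kcal/mol in electronic energy above the minimum at the reactant end of the path at B3LYP-D3(BJ)/def2-SVP in the gas phase. Beside it stands a barrier of 41.0 kcal/mol in electronic energy above the minimum at the reactant end of the path at ωB97M-V/def2-TZVP//B3LYP-D3(BJ)/def2-SVP in the gas phase. For the height, the blind forecast of 24.0 kcal/mol for the barrier in electronic energy above the minimum at the reactant end of the path at B3LYP-D3(BJ)/def2-SVP in the gas phase came out 13.7 kcal/mol too low. The blind forecast that the transition state would be early does not hold: judged by how far the bond changes have come, the transition state is central.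

Do C2-C4 and C3-C4 change together or one after the other? C2-C4 reaches half of its change at 48% of the stretch of the path in which the bonds change, and C3-C4 reaches half of its change at 41% of that stretch. On the sequence, the blind forecast that C2-C4 would change before C3-C4 along the path has the numbers leaning against it: they put C3-C4 ahead, though not by enough on every measure for a firm call. As to the shape of the path, the forecast that the path would run in one stage holds: the path has a single stage.

On the far side of the saddle the bonds to read are C2-C4 and C3-C4 again. At 77% of the stretch of the path in which the bonds change the electronic energy at B3LYP-D3(BJ)/def2-SVP in the gas phase is 31.0 kcal/mol above the minimum at the reactant end of the path, with C2-C4 at 2.36 Å (bond order 0.15), C3-C4 at 2.46 Å (0.11).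

The point at 77% of that stretch is not the path's end: its energy stands 18.2 kcal/mol above the minimum at the product end of the path. Then comes a reaction energy in electronic energy between the minima at the two ends of the path at B3LYP-D3(BJ)/def2-SVP in the gas phase that comes to 12.8 kcal/mol. The forecaster's guess of a large release of energy does not hold at this level: the step is uphill in electronic energy.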